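`C[C:3](=[CH2:6])[CH-:8][N+:2]#[C:4]C1OCCO1`

Two groups stand at the reacting atoms: C4 bears a dioxolane ring, attached through the ring carbon between its two oxygens, and C3, the neighbour of the methylene end C6, bears a methyl group. The step as drawn is `C[C:3](=[CH2:6])[CH-:8][N+:2]#[C:4]C1OCCO1>>C[C:3]1=[CH:8][N:2]=[C:4](C2OCCO2)[CH2:6]1`. As drawn, from left to right, this step is a 1,5-electrocyclisation of a C-vinyl nitrile ylide. The reactant `[CH2:6]=[C:3](C)[CH-:8][N+:2]#[C:4]C1OCCO1` is an open chain running from C6 through C3, C8 and N2 to C4. In it, C6 is doubly bonded to C3, C8 carries one hydrogen and the formal negative charge, and N2 carries the formal positive charge and is triply bonded to C4, which has no hydrogen. The product `C[C:3]1=[CH:8][N:2]=[C:4](C2OCCO2)[CH2:6]1` is a neutral five-membered ring of four carbons and one nitrogen, made up of C3, C8, N2, C4 and C6. The new bond is C4-C6, and it closes this ring. No bond between two atoms is gone as drawn. C3-C6 drops to a single bond, C8-C3 rises to a double bond, and C4-N2, triple in the reactant, is double in the product. C6 is now a ring methylene flanked by C3 and C4, and neither formal charge remains. Electronic energies in the gas phase are used throughout; reaction energies are differences between the reactant and the product, each at its lowest located minimum; both levels are run on one set of geometries, from B3LYP-D3(BJ)/def2-SVP. This step's reaction energy is -39.3 kcal/mol at B3LYP-D3(BJ)/def2-SVP and -47.4 kcal/mol at ωB97M-V/def2-TZVP: a shift of -8.1 kcal/mol. In this class, with 99 steps counted, the median shift is -8.9 kcal/mol, with eight of ten between -9.8 kcal/mol and -7.5 kcal/mol; this step, one of those counted, lies inside that span. On a further step of the class, the reaction energy at ωB97M-V/def2-TZVP is estimated as the one at B3LYP-D3(BJ)/def2-SVP less 8.9 kcal/mol, give or take 1.4 kcal/mol, that span's farthest reach from its median; the margin tells how well the one level can stand in for the other in this class, not how accurate either is. Worked on this step, -39.3 kcal/mol less 8.9 kcal/mol makes -48.2 kcal/mol; at ωB97M-V/def2-TZVP the calculation gives -47.4 kcal/mol, 0.8 kcal/mol away, inside the margin.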